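The question: how do the two molecules of `C[C:1]1=[N+:9]([O-:7])CCC1.COC[C:6]#[C:3]C>>COC[C:6]1=[C:3](C)[O:7][N:9]2CCC[C@@:1]21C` become one, where on the way does the transition state lie, and how high is it?

The ring of atoms in which the bonds change has five members: C1, N9, O7, C3 and C6. Three of them come from `C[C:1]1=[N+:9]([O-:7])CCC1`. There C1 carries a methyl group and is double-bonded to N9, N9 bears the positive formal charge, and O7, bound to N9, bears the negative one. A chain of three methylene groups links N9 back to C1, so this molecule is already a ring. The other two atoms come from `COC[C:6]#[C:3]C`. There C6 and C3 are joined by a triple bond; C6 carries the methoxymethyl group and C3 a methyl group.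

The step drawn here, read from left to right, is a 1,3-dipolar cycloaddition of a nitrone to an alkyne.

The right-hand side is `COC[C:6]1=[C:3](C)[O:7][N:9]2CCC[C@@:1]21C`. Two bonds form: C1-C6 forms and O7-C3 forms. C1-N9 drops to a single bond. C6-C3 is drawn double there and triple on the left, and N9-O7 is drawn single on both sides. Both formal charges are gone from the drawing.

That leaves three things open: where the transition state lies on the path, how far the forming bonds have come there, and how high the climb is. For the path itself, what follows is electronic energy at B3LYP-D3(BJ)/def2-SVP in the gas phase, with each barrier counted from the complex of the two partners, wherever nothing else is named. Here by bond order is meant the Wiberg bond order in the IAO basis.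

The atoms to watch are the two pairs that become bonded, C1 with C6 and O7 with C3. 24% of the way along the stretch of the path in which the bonds change, the electronic energy at B3LYP-D3(BJ)/def2-SVP in the gas phase lies 15.9 kcal/mol above the complex of the two partners; C1-C6 measures 2.42 Å (bond order 0.14), O7-C3 measures 2.27 Å (0.16).

Where does the transition state lie? 40% of the stretch of the path in which the bonds change lies before the transition state.

How far have the two forming bonds come at that transition state? At the transition state the two forming bonds stand, on average, at 32% of their change in bond order; under 40% counts as early and over 60% as late, so it is early; the per cent of the stretch measures something else, the place on the way.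

How high is the climb to it? The calculation gives a barrier of 18.7 kcal/mol at B3LYP-D3(BJ)/def2-SVP in the gas phase, in electronic energy, above the complex of the two partners. Beside it stands a barrier of 20.9 kcal/mol at ωB97M-V/def2-TZVP//B3LYP-D3(BJ)/def2-SVP in the gas phase, in electronic energy, above the complex of the two partners.

Along the path the bonds change in one stage.

The pairs to look at again are C1 with C6 and O7 with C3. 99% of the way along the stretch of the path in which the bonds change, the electronic energy at B3LYP-D3(BJ)/def2-SVP in the gas phase lies 23.6 kcal/mol below the complex of the two partners; C1-C6 measures 1.58 Å (bond order 0.93), O7-C3 measures 1.40 Å (1.00). The path goes on beyond the point at 99% of that stretch: the energy there is still 14.2 kcal/mol above the minimum at the product end of the path. The step has a reaction energy of -37.8 kcal/mol at B3LYP-D3(BJ)/def2-SVP in the gas phase, in electronic energy, between the minima at the two ends of the path.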